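Which groups sit on the reacting atoms of `CS[C:4](=[S:1])[O:3][C@@H:8](CCc1cccnc1)[CH3:7]>>CS[C:4]([SH:1])=[O:3].c1cncc(CC[CH:8]=[CH2:7])c1`? C4 carries the methylthio group, the sulfur S1 and the oxygen O3. O3 leads to C8, which bears the chain ending in a pyridine ring and the methyl carbon C7. H7 is one of the hydrogens on C7. What has to change? H7-S1 forms, H7-C7 breaks and C8-O3 breaks, while C7-C8 rises to a double bond, O3-C4 rises to a double bond and C4-S1 drops to a single bond. At the transition state the reacting atoms form a ring of six atoms. As drawn, from left to right, this step is a Chugaev elimination.

What could be estimated from these structures alone? The forecaster reasoned that nothing would acidify H7 on its unactivated methyl group. It expected the transition state to pay for partial cleavage of a strong carbon-hydrogen bond and the carbon-oxygen bond at once. The forecaster judged the pyridine-bearing chain too remote to take part. For the energy of the whole step, the forecaster argued that a strong carbon-oxygen pi bond would replace a weak thiocarbonyl. It expected that trade to leave the step slightly downhill in electronic energy.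

How high is the barrier, and in which energy? To fix the terms, here the level is ωB97M-V/def2-TZVP//B3LYP-D3(BJ)/def2-SVP in the gas phase, energies are told in electronic energy and a barrier is measured from the reactant at its lowest located minimum, save where something else is named. The calculation gives a barrier of 40.5 kcal/mol in electronic energy above the reactant at its lowest located minimum at ωB97M-V/def2-TZVP//B3LYP-D3(BJ)/def2-SVP in the gas phase. On that climb, the blind forecast of 37.0 kcal/mol for the barrier in electronic energy above the reactant at its lowest located minimum at ωB97M-V/def2-TZVP//B3LYP-D3(BJ)/def2-SVP in the gas phase turned out 3.5 kcal/mol too low.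

Is bare electronic energy what has to be known? Zero-point energy comes first, with a barrier of 36.1 kcal/mol in electronic energy with zero-point energy above the reactant at its lowest located minimum at ωB97M-V/def2-TZVP//B3LYP-D3(BJ)/def2-SVP in the gas phase. Enthalpy comes next, with a barrier of 36.0 kcal/mol in enthalpy above the reactant at its lowest located minimum at ωB97M-V/def2-TZVP//B3LYP-D3(BJ)/def2-SVP in the gas phase. Free energy stands at a barrier of 36.5 kcal/mol in free energy (harmonic, 1 atm) above the reactant at its lowest located minimum at ωB97M-V/def2-TZVP//B3LYP-D3(BJ)/def2-SVP in the gas phase. And the softest vibrations? The treatment of low modes after Grimme gives each vibration an entropy between that of a harmonic oscillator and that of a free rotor, closer to the rotor the softer the vibration, while zero-point energy and enthalpy stay harmonic. That treatment yields a barrier of 36.4 kcal/mol in free energy (low modes after Grimme, 1 atm) above the reactant at its lowest located minimum at ωB97M-V/def2-TZVP//B3LYP-D3(BJ)/def2-SVP in the gas phase. What of the standard state? The other choice gives a barrier of 36.5 kcal/mol in free energy (harmonic, 1 M) above the reactant at its lowest located minimum at ωB97M-V/def2-TZVP//B3LYP-D3(BJ)/def2-SVP in the gas phase and a barrier of 36.4 kcal/mol in free energy (low modes after Grimme, 1 M) above the reactant at its lowest located minimum at ωB97M-V/def2-TZVP//B3LYP-D3(BJ)/def2-SVP in the gas phase.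

Does the answer stay put when the method changes? Keeping the structures of the saddle point and of the minima on both sides as B3LYP-D3(BJ)/def2-SVP gave them, the barrier in electronic energy above the reactant at its lowest located minimum in the gas phase is 33.7 kcal/mol at B3LYP-D3(BJ)/def2-SVP, 32.7 kcal/mol at B3LYP-D3(BJ)/def2-TZVP, 40.6 kcal/mol at M06-2X/6-311+G(d,p), 37.3 kcal/mol at ωB97X-D/6-311+G(d,p) and 40.5 kcal/mol at ωB97M-V/def2-TZVP. How far do two of these stand from the geometry's own level? With B3LYP-D3(BJ)/def2-SVP as the reference, M06-2X/6-311+G(d,p)//B3LYP-D3(BJ)/def2-SVP gives a barrier, counted from the reactant at its lowest located minimum, that is 6.9 kcal/mol higher, in electronic energy in the gas phase. With B3LYP-D3(BJ)/def2-SVP as the reference, ωB97X-D/6-311+G(d,p)//B3LYP-D3(BJ)/def2-SVP gives a barrier, counted from the reactant at its lowest located minimum, that is 3.6 kcal/mol higher, in electronic energy in the gas phase.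

Does a continuum medium change the climb? The barrier, counted from the reactant at its lowest located minimum, falls by 2.2 kcal/mol on the way from the gas phase into a conductor-like polarizable continuum model of acetonitrile, at B3LYP-D3(BJ)/def2-SVP, in electronic energy, and the barrier, counted from the reactant at its lowest located minimum, falls by 2.2 kcal/mol on the way from the gas phase into the SMD (solvation model based on density) continuum model of acetonitrile, at B3LYP-D3(BJ)/def2-SVP, in electronic energy. The barrier, counted from the reactant at its lowest located minimum, falls by 1.1 kcal/mol on the way from the gas phase into a conductor-like polarizable continuum model of toluene, at B3LYP-D3(BJ)/def2-SVP, in electronic energy, while the barrier, counted from the reactant at its lowest located minimum, moves by 0.7 kcal/mol on the way from the gas phase into the SMD (solvation model based on density) continuum model of toluene, at B3LYP-D3(BJ)/def2-SVP, in electronic energy: the two values count as about the same.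

Where does the step lead? The path ends with a 7.4 kcal/mol reaction energy in electronic energy between the minima at the two ends of the path at ωB97M-V/def2-TZVP//B3LYP-D3(BJ)/def2-SVP in the gas phase. A second value is an 8.1 kcal/mol reaction energy in electronic energy between the minima at the two ends of the path at B3LYP-D3(BJ)/def2-SVP in the gas phase. A third value is a 14.3 kcal/mol reaction energy in electronic energy between the separate, relaxed molecules of the two sides at ωB97M-V/def2-TZVP//B3LYP-D3(BJ)/def2-SVP in the gas phase. The blind forecast of -3.0 kcal/mol for the reaction energy in electronic energy between the separate, relaxed molecules of the two sides at ωB97M-V/def2-TZVP//B3LYP-D3(BJ)/def2-SVP in the gas phase turned out 17.3 kcal/mol too low.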